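To the forecaster, the step was an intramolecular shift of an oxygen substituent across an acyl-imine unit. The structures themselves show this much. In the reactant `N[O:3][C:8](=O)[N:2]=[CH2:7]` the aminooxy oxygen O3 is bonded to the carbonyl carbon C8, C8 is bonded to N2, and N2 carries a double bond to the methylene carbon C7. In the product `N[O:3][CH2:7][N:2]=[C:8]=O` the same oxygen is attached to C7, and C8 is left with two double bonds, one to N2 and one to its own oxygen. Thus C8-O3 breaks and C7-O3 forms. C7-N2 drops to a single bond, and C8-N2 rises to a double bond. The four reacting atoms O3, C8, N2 and C7 close a ring of four atoms at the transition state, so the oxygen has to bridge two carbons that are separated by a single nitrogen.

The forecaster reasoned that such a tight four-center arrangement would carry a high barrier. It reasoned that the lone pair on the migrating oxygen would be poorly aligned with the pi system it attacks. Against this cost the forecaster argued that the heteroatoms should help. The carbonyl oxygen on C8 was expected to absorb negative charge as the departing oxygen pulls away. N2 was expected to delocalize the developing cumulated system. The forecaster pictured an oxygen anion attacking an electrophilic imine carbon beside a forming isocyanate. The forecaster thought that the amino group would make O3 a reasonably good leaving atom and a moderately good nucleophile, and that the barrier should be reduced by this relative to a plain alkoxy migration. On the geometry, the forecaster expected the breaking bond to be stretched beyond a normal single bond. The forming bond was expected to be still long, and the bridging oxygen was expected to sit roughly between the two carbons. The forecaster judged that bond making and bond breaking would be comparably advanced, and it reasoned that the transition state should therefore be central.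

The geometry comes before the energy. For the bridging oxygen the calculation gives 1.88 Å for C7-O3 and 1.67 Å for C8-O3 at the transition state. These distances can be set against the ordinary bonds at the ends of the path, where the calculation gives a C8-O3 distance of 1.35 Å at the reactant end of the path and a C7-O3 distance of 1.40 Å at the product end of the path. How far each bond has changed is a matter of bond orders; bond orders are Wiberg bond orders in the IAO basis and charges are IAO charges, at B3LYP-D3(BJ)/def2-SVP. At the saddle point the calculation finds C7-O3 with a bond order of 0.48 at the transition state and C8-O3 with a bond order of 0.57. The two bonds to nitrogen appear as C7-N2 with a bond order of 1.36 and C8-N2 with a bond order of 1.43. Expressed as progress, on average the two forming and breaking bonds stand at 48% of their change in bond order. The calculation also gives a synchronicity of 0.99 at the transition state, and along the path the bonds change in one stage. The charge picture of the migrating oxygen is answered by -0.26 e on O3 at the reactant end of the path and -0.29 e on O3 at the transition state.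

The remaining question is the height of the climb, and for that a convention is needed: what follows is electronic energy at ωB97M-V/def2-TZVP on geometries from B3LYP-D3(BJ)/def2-SVP in the gas phase wherever nothing else is named, with each barrier counted from the minimum at the reactant end of the path. For the oxygen shift the calculation gives a 44.3 kcal/mol barrier in electronic energy above the minimum at the reactant end of the path at ωB97M-V/def2-TZVP//B3LYP-D3(BJ)/def2-SVP in the gas phase. Across the whole step it gives a reaction energy of -5.2 kcal/mol in electronic energy between the minima at the two ends of the path at ωB97M-V/def2-TZVP//B3LYP-D3(BJ)/def2-SVP in the gas phase.

The guesses can now be taken one at a time. On the forming bond, the blind forecast of 1.95 Å for C7-O3 at the transition state came out 0.07 Å too long, which counts as a hit. On the breaking bond, the forecast of 1.85 Å for C8-O3 came out 0.18 Å too long. On the place of the saddle point along the path, the blind forecast that the transition state would be central holds: this is a central transition state. On the energy, the blind forecast of 33.0 kcal/mol for the barrier in electronic energy above the minimum at the reactant end of the path at ωB97M-V/def2-TZVP//B3LYP-D3(BJ)/def2-SVP in the gas phase came out 11.3 kcal/mol too low.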